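`FC(F)(F)/[CH:2]=[CH:8]/[CH:6]=[CH2:1].O=C[CH:3]=[CH2:5]`

I start with the bonds. C1-C3 forms and C2-C5 forms. Those are the two new bonds between the diene `[CH2:1]=[CH:6]/[CH:8]=[CH:2]/C(F)(F)F` and the enal `[CH2:5]=[CH:3]C=O`. Inside the diene, C1-C6 drops to a single bond and C8-C2 drops to a single bond, while C6-C8 rises to a double bond. In the enal, C3-C5 drops to a single bond. The reacting atoms form a ring of six atoms at the transition state, which is endo, with the diene s-cis. The product is `O=C[C@H:3]1[CH2:1][CH:6]=[CH:8][C@@H:2](C(F)(F)F)[CH2:5]1`. The trifluoromethyl group stands on C2 and the aldehyde group on C3.

That is one saddle point. How high is it? And which number do I mean when I say that? I fix a convention now: what follows is electronic energy at ωB97M-V/def2-TZVP on geometries from B3LYP-D3(BJ)/def2-SVP in the gas phase wherever nothing else is named, with each barrier counted from the separated molecules.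

On that footing the calculation finds a barrier in electronic energy above the separated molecules at ωB97M-V/def2-TZVP//B3LYP-D3(BJ)/def2-SVP in the gas phase that comes to 17.0 kcal/mol. I take this as my point of departure. What does each further correction do to the number? I go through them one at a time.

The next rung of the ladder gives me a barrier in electronic energy with zero-point energy above the separated molecules at ωB97M-V/def2-TZVP//B3LYP-D3(BJ)/def2-SVP in the gas phase that comes to 19.1 kcal/mol. Then enthalpy, where the same saddle point shows a barrier in enthalpy above the separated molecules at ωB97M-V/def2-TZVP//B3LYP-D3(BJ)/def2-SVP in the gas phase that comes to 18.0 kcal/mol.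

Then free energy. The free energy of activation is the difference in free energy between the transition state and the chosen starting point, and it is the quantity that enters the rate constant. For this step it appears as a barrier in free energy (harmonic, 1 atm) above the separated molecules at ωB97M-V/def2-TZVP//B3LYP-D3(BJ)/def2-SVP in the gas phase that comes to 32.5 kcal/mol. What do the low modes do to it? Treated the other way, they leave a barrier in free energy (low modes after Grimme, 1 atm) above the separated molecules at ωB97M-V/def2-TZVP//B3LYP-D3(BJ)/def2-SVP in the gas phase that comes to 32.9 kcal/mol. What does the standard state do? The harmonic value then stands as a barrier in free energy (harmonic, 1 M) above the separated molecules at ωB97M-V/def2-TZVP//B3LYP-D3(BJ)/def2-SVP in the gas phase that comes to 30.6 kcal/mol. With both changes made I arrive at a barrier in free energy (low modes after Grimme, 1 M) above the separated molecules at ωB97M-V/def2-TZVP//B3LYP-D3(BJ)/def2-SVP in the gas phase that comes to 31.0 kcal/mol.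

Now the other question. From where do I count? The two partners form a complex, and that complex is a starting point of its own. Counting from it, I find a barrier in electronic energy above the complex of the two partners at ωB97M-V/def2-TZVP//B3LYP-D3(BJ)/def2-SVP in the gas phase that comes to 17.3 kcal/mol. In free energy the same move yields a barrier in free energy (harmonic, 1 atm) above the complex of the two partners at ωB97M-V/def2-TZVP//B3LYP-D3(BJ)/def2-SVP in the gas phase that comes to 22.4 kcal/mol. How far apart do the two zeros lie on the geometry level itself? There, counted from the complex of the two partners the barrier in electronic energy at B3LYP-D3(BJ)/def2-SVP in the gas phase is 2.3 kcal/mol higher than counted from the separated molecules. One caution: in a basis of this size each partner borrows the other's basis functions once the two are close, which lowers the complex and the transition state by a few kcal/mol against the separated molecules (basis-set superposition).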